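The forecaster could see the drawn structures, the list of bonds that change, and the method to be used. It could see no energy, no length and no bond order. The starting material is `CN(C)C(=O)CC(=O)N=[N+]=[N-]`, with labels `CN(C)C(=O)[CH2:2][C:3](=O)[N:6]=[N+:9]=[N-:1]`. The products are `CN(C)C(=O)CN=C=O` and `N#N`.

What has to happen can be read off the drawing. C3 is the carbonyl carbon that bears the azide group through N6. C2 is the methylene carbon between C3 and the carbonyl carbon of the dimethylamide group. N6-N9 breaks, and N9 leaves with N1 as dinitrogen. C2-C3 breaks. C2-N6 forms, so the methylene carbon ends up on nitrogen.

How would the barrier be judged from this alone? The forecaster pictured the departure of dinitrogen as the driving event, with the shift of C2 expected to come so closely upon it that no separate intermediate would appear. The forecaster reasoned that the amide carbonyl on C2 would pull electrons from the migrating group and should make it somewhat poorer at migrating than a plain alkyl group. The barrier was therefore expected a shade above that of an unsubstituted alkyl case, yet still within the range that the forecaster thought usual for thermal rearrangements of this kind. The forecaster judged that the amide should give the azide end no real help.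

How would the saddle point look? The forecaster pictured C2 as a bridge between the carbon it leaves and the nitrogen it approaches. The old bond to C3 was expected to be stretched considerably, and the new bond to N6 was expected to be partly made. With dinitrogen loss thought to be advanced and the shift of C2 thought to be midway, the forecaster concluded that the transition state would be central.

Now the geometry. The optimised saddle point has a single imaginary frequency of 519i cm-1. The new bond comes next: the structure shows C2-N6 measuring 2.18 Å at the transition state, against C2-N6 measuring 1.43 Å at the product end of the path. The blind forecast of 2.05 Å for C2-N6 at the transition state came out 0.13 Å too short, which counts as a hit.

What of the bond that C2 gives up? It starts as C2-C3 measuring 1.51 Å at the reactant end of the path, and the saddle point has C2-C3 measuring 1.59 Å at the transition state. On this distance, the forecast of 1.85 Å for C2-C3 came out 0.26 Å too long.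

The third bond is the one to the leaving dinitrogen. The calculation finds N6-N9 measuring 1.24 Å at the reactant end of the path and N6-N9 measuring 1.81 Å at the transition state. In the imaginary mode the motion is shared out unevenly: of the stretching of the three forming and breaking bonds in the imaginary mode, N6-N9 makes up 75%.

How far has each bond come in terms of bonding? A word on terms: by bond order is meant the Wiberg bond order in the IAO basis, by charge the IAO charge, at B3LYP-D3(BJ)/def2-SVP. At the saddle point N6-N9 has made 68% of its change in bond order at the transition state, while C2-N6 has made 15% of its change in bond order. For the bond from C2 to the carbonyl carbon, C2-C3 has made 20% of its change in bond order. The bond order of N6-N9 at the transition state, 0.46, is smaller than that of C2-C3, 0.78. As for the sequence, along the path C2-N6 lags behind N6-N9, and along the path C2-C3 lags behind N6-N9. The path has a single stage. Over all three bonds, the three forming and breaking bonds have made 35% of their change in bond order on average at the transition state. That brings up the place of the saddle point on the path: the blind forecast that the transition state would be central does not hold: the saddle point is early.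

The energies remain. As a convention, energies are given in electronic energy at ωB97M-V/def2-TZVP//B3LYP-D3(BJ)/def2-SVP in the gas phase, unless something else is named, and a barrier is counted from the minimum at the reactant end of the path. The step as a whole has a -52.4 kcal/mol reaction energy in electronic energy between the minima at the two ends of the path at ωB97M-V/def2-TZVP//B3LYP-D3(BJ)/def2-SVP in the gas phase. The climb to the saddle point is a barrier in electronic energy above the minimum at the reactant end of the path at ωB97M-V/def2-TZVP//B3LYP-D3(BJ)/def2-SVP in the gas phase that comes to 28.2 kcal/mol. The blind forecast of 29.0 kcal/mol for the barrier in electronic energy above the minimum at the reactant end of the path at ωB97M-V/def2-TZVP//B3LYP-D3(BJ)/def2-SVP in the gas phase came out 0.8 kcal/mol too high, which counts as a hit.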